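How high is the barrier for this step, and how long are its two changing bonds at the transition state: `c1cc([C@@H](O)[C@H]2[N:5]3CC[C@@H](C2)/C(C3)=C\C)c2c(n1)ccc(c2)O.C=C[CH2:6][Br:8]>>C=C[CH2:6][N@@+:5]12CC[C@@H](C[C@H]1[C@H](O)c1ccnc3ccc(O)cc13)/C(=C\C)C2.[Br-:8]`?

The forecaster pictured the lone pair of N5 attacking C6 from the back and expelling bromide. It reasoned that two neutral molecules would have to separate charge here, which should make the step slow. Several features should help, though. The forecaster thought that the cage would tie back the three groups on N5 and leave the lone pair exposed. It argued that the large framework with its quinoline would stabilise the developing positive charge. The forecaster expected the vinyl group to overlap with the forming and breaking bonds at C6, and it assumed that bromide would be a good leaving group. The forecaster judged that the carbon bearing the hydroxyl group near N5 would cost little at a primary C6. It concluded that these features would keep the electronic barrier down, and that bringing two molecules together would add a free-energy cost on top of it.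

For the geometry, the forecaster reasoned that charge separation would require substantial bromide character, so C6-Br8 should be clearly stretched. The forecaster expected N5-C6 to be rather long because the nucleophile would be strong and the allylic centre activated.

Now let us turn to the calculation, one item at a time.

In kind, the step is a substitution of halide by a tertiary amine.

In the product, N5 carries four carbon substituents and a formal positive charge, and Br8 stands alone as bromide.

Gas-phase free energy (low modes after Grimme, 1 atm and 298 K) is meant, counted from the isolated molecules, unless noted.

Both energies and geometries are those of a neural network potential named OrbMol v2.

First, your question about height: this step comes out with a 27.2 kcal/mol barrier. The path was followed from a single initial conformer.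

The blind guess of 20.0 kcal/mol for the barrier lies 7.2 kcal/mol under the calculated value.

Next come the two bonds themselves. The charges and the Wiberg bond orders were computed with GFN2-xTB.

The calculation yields N5-C6 with a bond order of 0.30 in the transition state, beside C6-Br8 with a bond order of 0.48.

Take the forming bond: the optimised structures have N5-C6 at 1.52 Å at the product end of the path and N5-C6 at 2.09 Å at the transition state.

The forecast of 2.12 Å for N5-C6 is 0.03 Å longer than the calculated value.

The breaking bond shows a C6-Br8 separation of 1.97 Å at the path's reactant end and C6-Br8 at 2.51 Å at the transition state.

The guess of 2.50 Å for C6-Br8 is 0.01 Å shorter than the calculated value. The potential was built to copy ωB97M-V/def2-TZVPD.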